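`O1[CH2:1][C@H:5]1/[CH:7]=[NH+:4]\[CH2-:9]`

C1-C9 has to be made and C1-C5 has to be broken in `O1[CH2:1][C@H:5]1/[CH:7]=[NH+:4]\[CH2-:9]>>O1[CH2:1][CH2:9][NH:4][CH:7]=[CH:5]1`: which atoms does this step involve, and what does each of them bear at either end of it? A carbon-carbon bond forms, a carbon-carbon bond breaks, a carbon-carbon single bond becomes a double bond and a carbon-nitrogen double bond becomes a single bond: this step and the other members of its class, steps that start from one molecule, taken from a public data set and computed anew, share this pattern of bonds. The sorting looks at the changing bonds and at which of them share an atom, at nothing beyond in the molecule; the members hold up to 9 non-hydrogen atoms.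

The reactant is a single neutral molecule built on a three-membered oxirane ring of the oxygen, C1 and C5. C1 is the methylene carbon of that ring, with two hydrogens. C5 is its stereocentre, with one hydrogen and a chain that begins at C7. C7 bears one hydrogen and is joined to N4 by a double bond. N4 bears one hydrogen and the formal positive charge, and its remaining neighbour is C9, a methylene end with the formal negative charge. The step joins the two methylene carbons: C1-C9 forms between the ring carbon and the end of the chain. C1-C5 breaks, which opens the three-membered ring, and C5-C7 rises to a double bond. The product is an uncharged six-membered ring holding oxygen and nitrogen, in which C5 and C7 each bear one hydrogen on the new double bond, and N4 is an amine nitrogen with its hydrogen and no formal charge.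

The two barriers told here count from the minimum at the reactant end of the path; in this class one molecule passes through the saddle point; all at B3LYP-D3(BJ)/def2-SVP in the gas phase, the geometries and harmonic frequencies too. The energy that vibrations keep at absolute zero, the zero-point energy, differs between starting point and saddle point: that difference is added to the electronic barrier. For this step the calculation gives 31.9 kcal/mol in electronic energy and 30.8 kcal/mol with zero-point energy: its correction is -1.1 kcal/mol. -2.0 kcal/mol is the median correction over 35 of the class's steps, and -2.3 kcal/mol to -0.6 kcal/mol holds four in five of them; the step told here lies inside that range. Taking 2.0 kcal/mol off the electronic barrier of each of these steps gave the one with zero-point energy to within 1.4 kcal/mol in at least four cases in five: the margin to keep. Here: 31.9 kcal/mol less 2.0 kcal/mol leaves 29.9 kcal/mol, against 30.8 kcal/mol computed: 0.9 kcal/mol apart, inside the margin.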